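`c1cc([C@H:6]2[CH:1]=[CH:2][CH2:4]2)ccn1`

A pyridine ring, joined through the carbon opposite its nitrogen, sits on C6 in the reaction as drawn, `c1cc([C@H:6]2[CH:1]=[CH:2][CH2:4]2)ccn1>>c1cc(/[CH:6]=[CH:1]/[CH:2]=[CH2:4])ccn1`. As drawn, from left to right, this step is an electrocyclic ring opening of a cyclobutene.

What does the reactant hold? It is a cyclobutene, a ring of four carbons with one substituent. C6 is a saturated ring carbon that bears the pyridine ring and one hydrogen, and it is a stereocentre, drawn with a defined configuration. C4, the other saturated ring carbon, is a methylene group bound to C6 and C2 that bears two hydrogens. C1 and C2 are joined by the ring double bond, and each bears one hydrogen. Neither of them carries a substituent.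

Which bond is lost? C6-C4 breaks. This is the single bond between the two saturated carbons, on the side of the ring opposite C1-C2. It is the one bond that goes as drawn, and no bond forms between atoms that were apart in the reactant. The ring is open once C6 and C4 are parted, and the remaining ring bonds link the four carbons as a chain.

What becomes of those remaining bonds? C1-C2 drops to a single bond. C6-C1 rises to a double bond, and C2-C4 rises to a double bond. The product is thus an open-chain diene, drawn with a trans double bond at C6, which now bears the pyridine ring, and with C4 as a methylene end. The pyridine ring keeps every one of its bonds as drawn.

Geometries from B3LYP-D3(BJ)/def2-SVP; on them electronic energies in the gas phase, barriers from the reactant at its lowest located minimum.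

This step's barrier reads 28.0 kcal/mol at B3LYP/def2-SVP and 28.1 kcal/mol at B3LYP-D3(BJ)/def2-SVP, a move by +0.1 kcal/mol. The class's own record, 208 steps computed alike: a median move of -0.7 kcal/mol, eight of ten from -1.0 kcal/mol to +0.1 kcal/mol: this step lies at the upper edge of that span. What to allow for on a next step of this class computed alike: 0.8 kcal/mol around the barrier at B3LYP/def2-SVP with the class's median added, as in eight of ten or more of these steps. This step's own sum, 27.3 kcal/mol, misses its barrier at B3LYP-D3(BJ)/def2-SVP by 0.8 kcal/mol: within the allowance.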